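Notes to self, starting from the drawn partners. On the dipole `[S-:5][N+:9]#[C:6]C1OCCO1`, C6 carries a dioxolane ring and is joined to N9, and N9 is joined to the terminal S5, with a formal plus on N9 and a formal minus on S5. On the alkene `[CH2:4]=[CH:2]SC`, C2 carries the methylthio group and C4 is a bare methylene end. The whole step as drawn: `C1COC([C:6]#[N+:9][S-:5])O1.CS[CH:2]=[CH2:4]>>CS[C@@H:2]1[C:6](C2OCCO2)=[N:9][S:5][CH2:4]1`. As drawn, from left to right, this step is a 1,3-dipolar cycloaddition of a nitrile sulfide to an alkene. Two bonds form, C6-C2 and S5-C4. C2-C4 drops to a single bond and C6-N9 drops to a double bond. The product holds a new five-membered ring.

The forecaster expected a reactive dipole, since a nitrile sulfide should be high in energy and weakly stabilised. The methylthio group should make the alkene electron-rich. Neither partner should need much distortion. The forecaster reasoned that a pi bond and a weak link in the dipole would be exchanged for two new single bonds. Discharging the unstable dipole should then leave a negative reaction energy.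

So how high is the climb, and in which currency? What follows is electronic energy at ωB97M-V/def2-TZVP on geometries from B3LYP-D3(BJ)/def2-SVP in the gas phase wherever nothing else is named, with each barrier counted from the separated molecules. The calculation finds a barrier in electronic energy above the separated molecules at ωB97M-V/def2-TZVP//B3LYP-D3(BJ)/def2-SVP in the gas phase that comes to 8.3 kcal/mol. The blind forecast of 10.0 kcal/mol for the barrier in electronic energy above the separated molecules at ωB97M-V/def2-TZVP//B3LYP-D3(BJ)/def2-SVP in the gas phase lies 1.7 kcal/mol over the calculated value and counts as a hit.

Zero-point energy comes in next, and the step shows a barrier in electronic energy with zero-point energy above the separated molecules at ωB97M-V/def2-TZVP//B3LYP-D3(BJ)/def2-SVP in the gas phase that comes to 9.1 kcal/mol. Enthalpy is the following kind, with a barrier in enthalpy above the separated molecules at ωB97M-V/def2-TZVP//B3LYP-D3(BJ)/def2-SVP in the gas phase that comes to 8.8 kcal/mol. Then free energy, where the saddle point stands at a barrier in free energy (harmonic, 1 atm) above the separated molecules at ωB97M-V/def2-TZVP//B3LYP-D3(BJ)/def2-SVP in the gas phase that comes to 21.7 kcal/mol. Going from electronic energy to free energy (harmonic, 1 atm) at B3LYP-D3(BJ)/def2-SVP in the gas phase raises the barrier, counted from the separated molecules, by 13.4 kcal/mol. In the treatment of low modes after Grimme, each vibration's entropy is placed between that of a harmonic oscillator and that of a free rotor, closer to the rotor the softer the vibration, while zero-point energy and enthalpy stay harmonic. That treatment gives a barrier in free energy (low modes after Grimme, 1 atm) above the separated molecules at ωB97M-V/def2-TZVP//B3LYP-D3(BJ)/def2-SVP in the gas phase that comes to 22.5 kcal/mol. The last change is the standard state, which brings a barrier in free energy (harmonic, 1 M) above the separated molecules at ωB97M-V/def2-TZVP//B3LYP-D3(BJ)/def2-SVP in the gas phase that comes to 19.8 kcal/mol. The same change on the low-mode treatment brings a barrier in free energy (low modes after Grimme, 1 M) above the separated molecules at ωB97M-V/def2-TZVP//B3LYP-D3(BJ)/def2-SVP in the gas phase that comes to 20.6 kcal/mol.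

Now the zero of the count. The two partners also form a complex at the reactant end of the path, and from that minimum the step has a barrier in electronic energy above the complex of the two partners at ωB97M-V/def2-TZVP//B3LYP-D3(BJ)/def2-SVP in the gas phase that comes to 15.8 kcal/mol. The same complex, with low modes after Grimme, gives a barrier in free energy (low modes after Grimme, 1 atm) above the complex of the two partners at ωB97M-V/def2-TZVP//B3LYP-D3(BJ)/def2-SVP in the gas phase that comes to 17.2 kcal/mol. Counted from the complex of the two partners the barrier in electronic energy at B3LYP-D3(BJ)/def2-SVP in the gas phase is 9.8 kcal/mol higher than counted from the separated molecules. Keep basis-set superposition in mind: with a double-zeta basis, partners that sit close use each other's basis functions, so the complex and the saddle point both come out a few kcal/mol too low relative to the separated molecules.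

Last, where the step leads. The step ends with a reaction energy in electronic energy between the separate, relaxed molecules of the two sides at ωB97M-V/def2-TZVP//B3LYP-D3(BJ)/def2-SVP in the gas phase that comes to -53.7 kcal/mol. As for the energy of the whole step, the blind forecast of -45.0 kcal/mol for the reaction energy in electronic energy between the separate, relaxed molecules of the two sides at ωB97M-V/def2-TZVP//B3LYP-D3(BJ)/def2-SVP in the gas phase lies 8.7 kcal/mol over the calculated value. The path has a reaction energy in electronic energy between the minima at the two ends of the path at ωB97M-V/def2-TZVP//B3LYP-D3(BJ)/def2-SVP in the gas phase that comes to -46.2 kcal/mol. The same path also has a reaction energy in electronic energy between the minima at the two ends of the path at B3LYP-D3(BJ)/def2-SVP in the gas phase that comes to -38.8 kcal/mol.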